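`CCC[NH2+:1][BH3-:8].C1CC1[N:9]=[CH2:5]>>CCC[NH:1][BH2:8].C1CC1[NH:9][CH3:5]`

`COC[NH2+:1][BH3-:8].C1CC1[N:9]=[CH2:5]>>COC[NH:1][BH2:8].C1CC1[NH:9][CH3:5]`

The two reactions drawn here belong to one class: read from left to right, each is a transfer of two hydrogens from an amine borane to an imine.

The single change between the two structures lies in the three-atom chain on N1: the propyl member has a methylene group at the second chain atom counted from N1, and the methoxymethyl member has an oxygen atom there. In each member the amine borane has N1 bonded to B8, H1, one further hydrogen and the chain, with a formal positive charge on N1. B8 bears H8 and two further hydrogens, with a formal negative charge. The partner in both members is one imine, with a methylene end at C5, a double bond C5-N9 and a three-membered carbon ring on N9. Two bonds form, H1-N9 and H8-C5, and two break, H1-N1 and B8-H8, while C5-N9 drops to a single bond. The varied group stands directly on N1, an atom of a breaking bond, and the varied chain atom lies two bonds from N1. One product is a neutral aminoborane, with the chain and one hydrogen on N1 and two hydrogens on B8. The other is a secondary amine, with H1 and the ring on N9, and C5 now a methyl group holding the former H8.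

Both kinds of energy rest on the geometries computed at B3LYP-D3(BJ)/def2-SVP, and the harmonic frequencies are computed there too; the two barriers have one kind of zero: the separated molecules; which barrier is the lower is said only for gaps over 1.0 kcal/mol; all barriers here come from one level, B3LYP-D3(BJ)/def2-SVP, in the gas phase; for the free energies every molecule counts as an ideal gas at 1 atm and 298.15 K; from two separated molecules a barrier in free energy also counts the free motion that is lost when the two move as one at the saddle point, which the electronic energy leaves out.

In electronic energy the calculation gives 6.4 kcal/mol for the propyl member and 7.5 kcal/mol for the methoxymethyl member; between the two lies a gap of 1.1 kcal/mol, the propyl member being the lower.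

The propyl member's barrier stands at 17.1 kcal/mol and the methoxymethyl member's at 19.3 kcal/mol in free energy, a gap of 2.2 kcal/mol with the propyl member as the lower.

Going from electronic energy to free energy, the barrier of the propyl member moves by +10.7 kcal/mol, that of the methoxymethyl member by +11.8 kcal/mol; the methoxymethyl member's barrier less the propyl member's makes a gap of +1.1 kcal/mol before the change and of +2.2 kcal/mol after, a move of 1.1 kcal/mol.

With 77 pairs of 79 reactions of this class counted, the same change of the kind of energy moves a barrier by 10.5 kcal/mol in the median and a pair's gap by 0.6 kcal/mol, sizes without sign; eight of ten gaps move by 1.1 kcal/mol or less; where the gap is called in electronic energy, in 45 pairs, the order holds in free energy in 33, turns in none and is too close to call in 12; this pair is among those counted.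

For a further pair of this class, what the gap is in electronic energy serves as the estimate in free energy, and 1.1 kcal/mol is what eight of ten keep within; a barrier by itself moves by 10.5 kcal/mol in the median, at least twice as far as a gap (0.6 kcal/mol); these numbers are on the change of the kind of energy alone, not on how true the harmonic treatment is.

The gap of this pair moves by 1.1 kcal/mol, which lies within the 1.1 kcal/mol of eight in ten; the order of the two holds, with the propyl member the lower in electronic energy as in free energy.

How often such an estimate holds was counted on some computed cases of the class; for further cases it may hold less often.

Outside that comparison, on the same geometries, the more reliable ωB97M-V/def2-TZVP gives electronic barriers of 15.1 kcal/mol for the propyl member and 15.8 kcal/mol for the methoxymethyl member.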